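What does a methylthio group on the carbon bridge do to the loss of dinitrogen from this bicycle?

Let us read the drawing before we touch any number. Here is the methylthio member: `CS[C@H]1C[C@@:9]2(C)[N:6]=[N:3][C@@H:5]1[N:2]=[N:7]2>>CS[C@H]1C[C:9](C)=[N:6][N:3]=[CH:5]1.[N:2]#[N:7]`. Three bridges join the bridgeheads C9 and C5: N7-N2, N3-N6 and a two-carbon bridge. C9 carries a methyl group and C5 carries a hydrogen. The bonds that break are C9-N7 and N2-C5, and N7 and N2 leave as dinitrogen, with N7-N2 rising to a triple bond. In what stays behind, C9-N6 rises to a double bond, C5-N3 rises to a double bond and N3-N6 drops to a single bond. The ring left behind, `CS[C@@H]1C=NN=C(C)C1`, has six members.

Now find the change. The methylthio group stands on the bridge carbon joined directly to C5. It sits on no atom that loses a bond, but right next to one. The other member, `C[C@]12CC[C@H](N=N1)N=N2`, has a plain hydrogen at that spot, and everything else is the same.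

From these structures alone, one would expect an indirect effect. The forecaster reasoned that the rigid bicycle would hold the group eclipsed and that the flattening ring of the transition state would let it stagger. That change should raise the reactant relative to the transition state and so lower the barrier. The forecaster argued that the carbon-sulfur bond would stabilise the p orbital developing at C5 better than a carbon-hydrogen bond would. It expected the methylthio member to have the lower barrier and guessed a definite gap between the two.

Unless something else is named, an energy here is an electronic energy at ωB97M-V/def2-TZVP on geometries from B3LYP-D3(BJ)/def2-SVP in the gas phase, and a barrier is counted from the reactant at its lowest located minimum. The blind forecast that the methylthio member would have the lower barrier holds: the barrier in electronic energy above the reactant at its lowest located minimum at ωB97M-V/def2-TZVP//B3LYP-D3(BJ)/def2-SVP in the gas phase for the hydrogen member, 12.9 kcal/mol, is higher than that for the methylthio member, 11.2 kcal/mol. The blind forecast of 1.5 kcal/mol for the gap by which the methylthio member would lie below the other, both barriers taken in electronic energy above the reactant at its lowest located minimum at ωB97M-V/def2-TZVP//B3LYP-D3(BJ)/def2-SVP in the gas phase, came out 0.2 kcal/mol too small, which counts as a hit. Going from one member to the other, the barrier in electronic energy above the reactant at its lowest located minimum at ωB97M-V/def2-TZVP//B3LYP-D3(BJ)/def2-SVP in the gas phase of the methylthio member lies 1.7 kcal/mol below that of the hydrogen member.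

Now the transition states. Bond orders are Wiberg bond orders in the IAO basis and charges are IAO charges, at B3LYP-D3(BJ)/def2-SVP. The group stands on the neighbour of C5. The bond to ask about next is therefore N2-C5, and its partner at the other bridgehead is C9-N7. C9-N7 and N2-C5 are about equally far along at the transition state of the methylthio member, and C9-N7 and N2-C5 are about equally far along at the transition state of the hydrogen member. Along the path, the transition state is central in both members. Setting the two saddle points side by side, the two members are about the same in the mean share of their change in bond order that the two breaking bonds have made, the charge on C9, the charge on N7, the charge on N2, the charge on C5 and the synchronicity, all at the transition state.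

Then look at where the step ends: the reaction energy in electronic energy between the separate, relaxed molecules of the two sides at ωB97M-V/def2-TZVP//B3LYP-D3(BJ)/def2-SVP in the gas phase for the hydrogen member, -35.4 kcal/mol, is higher than that for the methylthio member, -37.3 kcal/mol.

One more look at the two barriers, on the geometries' own functional: the barrier in electronic energy above the reactant at its lowest located minimum at B3LYP-D3(BJ)/def2-SVP in the gas phase for the methylthio member, 8.3 kcal/mol, is lower than that for the hydrogen member, 9.8 kcal/mol.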